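`[BH3-:9][NH3+:8].C/[N:4]=[CH:7]/c1ccco1`

Let us put on the board what has to change. H8-N8 breaks and B9-H9 breaks, while H8-N4 forms and H9-C7 forms, and C7-N4 drops to a single bond. So H8 passes from N8 to N4, and H9 passes from B9 to C7. We write it out once, for the 2-furyl member: `[BH3-:9][NH3+:8].C/[N:4]=[CH:7]/c1ccco1>>[BH2:9][NH2:8].C[NH:4][CH2:7]c1ccco1`. The partner on the left is `[BH3-][NH3+]` in all twelve members, and N4 carries a methyl group in all twelve.

What differs is the group on C7, and it sits directly on the carbon that takes up H9. We can sort the twelve by what is drawn there. Four carry a substituted benzene ring: the 3-methoxyphenyl, 2-chlorophenyl, 4-chlorophenyl and 3,5-difluorophenyl members. In the 2-chlorophenyl member the chlorine stands on the ring carbon next to the one joined to C7; in the 4-chlorophenyl member it stands opposite that carbon. Two carry a ring with a heteroatom, the 2-furyl member with a ring oxygen and the 4-pyridyl member with a ring nitrogen. Two carry a saturated carbon ring, the cyclopropyl and cyclobutyl members. Four carry an open chain: the methyl, isopropyl and tert-butyl members, and the acetoxymethyl member, with one methylene carbon between C7 and the ester oxygen.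

How high is the barrier for each group on C7? And which other quantity moves along with it? Before any number we fix the convention: barriers are counted from the separated molecules; unless something else is named they are given in electronic energy, in the gas phase, at ωB97M-V/def2-TZVP//B3LYP-D3(BJ)/def2-SVP.

We pair the members on the board, beginning with a chain against a ring that holds an oxygen: in the calculation, the barrier in electronic energy above the separated molecules at ωB97M-V/def2-TZVP//B3LYP-D3(BJ)/def2-SVP in the gas phase for the acetoxymethyl member, 11.0 kcal/mol, is lower than that for the 2-furyl member, 13.8 kcal/mol. Two rings joined through a ring carbon come next, and the computed values say that the barrier in electronic energy above the separated molecules at ωB97M-V/def2-TZVP//B3LYP-D3(BJ)/def2-SVP in the gas phase for the 3-methoxyphenyl member, 14.5 kcal/mol, and that for the 4-pyridyl member, 13.9 kcal/mol, are about the same. Now a saturated ring stands beside a chlorinated ring: the barrier in electronic energy above the separated molecules at ωB97M-V/def2-TZVP//B3LYP-D3(BJ)/def2-SVP in the gas phase for the cyclopropyl member, 13.6 kcal/mol, and that for the 2-chlorophenyl member, 12.8 kcal/mol, are about the same. A branched chain and a saturated ring give the next pair, where the barrier in electronic energy above the separated molecules at ωB97M-V/def2-TZVP//B3LYP-D3(BJ)/def2-SVP in the gas phase for the isopropyl member, 11.8 kcal/mol, and that for the cyclobutyl member, 11.4 kcal/mol, are about the same. Then a chlorinated ring meets a branched chain: the barrier in electronic energy above the separated molecules at ωB97M-V/def2-TZVP//B3LYP-D3(BJ)/def2-SVP in the gas phase for the 4-chlorophenyl member, 14.1 kcal/mol, is higher than that for the tert-butyl member, 11.9 kcal/mol. The remaining pair sets the methyl group beside the fluorinated ring: the barrier in electronic energy above the separated molecules at ωB97M-V/def2-TZVP//B3LYP-D3(BJ)/def2-SVP in the gas phase for the methyl member, 12.7 kcal/mol, is lower than that for the 3,5-difluorophenyl member, 14.0 kcal/mol. The spread across all twelve comes to a range of 3.5 kcal/mol between the lowest and the highest value of the barrier in electronic energy above the separated molecules at ωB97M-V/def2-TZVP//B3LYP-D3(BJ)/def2-SVP in the gas phase in the series.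

We take the other quantities one at a time, and for charges and bond changes we need a second convention: the charges are IAO charges and the bond orders are of Wiberg's kind, in the IAO basis, at B3LYP-D3(BJ)/def2-SVP. What charge does B9 hold at the transition state? In rising order of the charge on B9 at the transition state: the 2-furyl member, -0.26 e, and the cyclopropyl member, -0.26 e, and the 3-methoxyphenyl member, -0.25 e, and the 4-chlorophenyl member, -0.25 e, and the cyclobutyl member, -0.25 e, and the isopropyl member, -0.25 e, and the methyl member, -0.25 e, and the tert-butyl member, -0.25 e, and the 2-chlorophenyl member, -0.24 e, and the 3,5-difluorophenyl member, -0.24 e, and the 4-pyridyl member, -0.24 e, about the same; the acetoxymethyl member, -0.21 e.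

How far have H8-N4, H9-C7, H8-N8 and B9-H9 come at that point? On average the four forming and breaking bonds stand at 41% of their change in bond order at the transition state of the acetoxymethyl member, and H8-N4, H9-C7, H8-N8 and B9-H9 are about equally far along at the transition state of the acetoxymethyl member. In the calculation, the transition state of the acetoxymethyl member is central. Now we look at one of the benzene rings: on average the four forming and breaking bonds stand at 38% of their change in bond order at the transition state of the 3-methoxyphenyl member, and the transition state of the 3-methoxyphenyl member is early. At the transition state of the 3-methoxyphenyl member, H8-N8 and H8-N4 are about equally far along. How evenly do the four bonds change? The acetoxymethyl group on C7 gives a synchronicity of 0.98 at the transition state of the acetoxymethyl member, and the methoxy-bearing ring gives a synchronicity of 0.86 at the transition state of the 3-methoxyphenyl member.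

Now we compare the two sides of the equation. The calculation assigns the chain with the ester group a reaction energy for the acetoxymethyl member of -28.6 kcal/mol in electronic energy between the separate, relaxed molecules of the two sides at ωB97M-V/def2-TZVP//B3LYP-D3(BJ)/def2-SVP in the gas phase. The cyclobutyl ring comes with a reaction energy for the cyclobutyl member of -27.3 kcal/mol in electronic energy between the separate, relaxed molecules of the two sides at ωB97M-V/def2-TZVP//B3LYP-D3(BJ)/def2-SVP in the gas phase. For the methyl group we have a reaction energy for the methyl member of -26.8 kcal/mol in electronic energy between the separate, relaxed molecules of the two sides at ωB97M-V/def2-TZVP//B3LYP-D3(BJ)/def2-SVP in the gas phase. The fluorinated ring comes with a reaction energy for the 3,5-difluorophenyl member of -26.2 kcal/mol in electronic energy between the separate, relaxed molecules of the two sides at ωB97M-V/def2-TZVP//B3LYP-D3(BJ)/def2-SVP in the gas phase. The methoxy-bearing ring has a reaction energy for the 3-methoxyphenyl member of -24.8 kcal/mol in electronic energy between the separate, relaxed molecules of the two sides at ωB97M-V/def2-TZVP//B3LYP-D3(BJ)/def2-SVP in the gas phase.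

Does the reaction energy go along with the barrier here?

Among the twelve members, in every pair that differs in both, the lower barrier in electronic energy above the separated molecules at ωB97M-V/def2-TZVP//B3LYP-D3(BJ)/def2-SVP in the gas phase goes with the lower reaction energy between the separate, relaxed molecules of the two sides; in fifteen further pairs the barrier differs though the reaction energy does not.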